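The ring of atoms in which the bonds change belongs to the saddle point of `[CH2:6]=[N+:2]=[N-:7].FC(F)(F)[C:9]#[N:3]>>FC(F)(F)[C:9]1=[N:3][N:7]=[N:2][CH2:6]1`, and it holds five reacting atoms: C6, N2, N7, N3 and C9. In `[CH2:6]=[N+:2]=[N-:7]` the methylene carbon C6 is bonded to the middle nitrogen N2, which bears the positive formal charge and is bonded in turn to the terminal nitrogen N7, which bears the negative one. In `[N:3]#[C:9]C(F)(F)F` the carbon C9 carries the trifluoromethyl group and is triply bonded to N3. Two new bonds close the ring: C6-C9 forms at one end of the dipole, and N7-N3 forms at the other. C6-N2 drops to a single bond in the product as drawn. C9-N3, triple in the reactant, is drawn double in the product, where C9 still carries the trifluoromethyl group. The step drawn here, read from left to right, is a 1,3-dipolar cycloaddition of a diazo compound to a nitrile.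

How high is the barrier to this step, what reaction energy goes with it, and by how much does each number differ from one level of theory to another? The saddle point and the minima on both sides were optimised at B3LYP-D3(BJ)/def2-SVP in gas phase, and every other level named below is a single point on those geometries. The level is B3LYP-D3(BJ)/def2-SVP in the gas phase and the energies are given in electronic energy, unless something else is named; a barrier is counted from the separated molecules. The calculation gives a barrier in electronic energy above the separated molecules at B3LYP-D3(BJ)/def2-SVP in the gas phase that comes to 7.3 kcal/mol. The step carries a -18.9 kcal/mol reaction energy in electronic energy between the separate, relaxed molecules of the two sides at B3LYP-D3(BJ)/def2-SVP in the gas phase.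

What do the numbers become when the basis set alone is exchanged? That single point is B3LYP-D3(BJ)/6-31G(d), which keeps the functional of the optimisation. Here the calculation yields a barrier in electronic energy above the separated molecules at B3LYP-D3(BJ)/6-31G(d)//B3LYP-D3(BJ)/def2-SVP in the gas phase that comes to 5.6 kcal/mol. The step then carries a -23.0 kcal/mol reaction energy in electronic energy between the separate, relaxed molecules of the two sides at B3LYP-D3(BJ)/6-31G(d)//B3LYP-D3(BJ)/def2-SVP in the gas phase. Set against B3LYP-D3(BJ)/def2-SVP, B3LYP-D3(BJ)/6-31G(d)//B3LYP-D3(BJ)/def2-SVP lowers the barrier, counted from the separated molecules, by 1.7 kcal/mol, both in electronic energy in the gas phase.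

And when the functional alone is exchanged? That single point is ωB97X-D/def2-SVP, which keeps the basis set of the optimisation. With this exchange comes a barrier in electronic energy above the separated molecules at ωB97X-D/def2-SVP//B3LYP-D3(BJ)/def2-SVP in the gas phase that comes to 9.4 kcal/mol. Beside it stands a -24.2 kcal/mol reaction energy in electronic energy between the separate, relaxed molecules of the two sides at ωB97X-D/def2-SVP//B3LYP-D3(BJ)/def2-SVP in the gas phase. Set against B3LYP-D3(BJ)/def2-SVP, ωB97X-D/def2-SVP//B3LYP-D3(BJ)/def2-SVP raises the barrier, counted from the separated molecules, by 2.1 kcal/mol, both in electronic energy in the gas phase.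

The remaining single point, M06-2X/6-311+G(d,p), exchanges both the functional and the basis set. This combination delivers a barrier in electronic energy above the separated molecules at M06-2X/6-311+G(d,p)//B3LYP-D3(BJ)/def2-SVP in the gas phase that comes to 8.8 kcal/mol. Its companion is a -20.6 kcal/mol reaction energy in electronic energy between the separate, relaxed molecules of the two sides at M06-2X/6-311+G(d,p)//B3LYP-D3(BJ)/def2-SVP in the gas phase. Set against B3LYP-D3(BJ)/def2-SVP, M06-2X/6-311+G(d,p)//B3LYP-D3(BJ)/def2-SVP raises the barrier, counted from the separated molecules, by 1.5 kcal/mol, both in electronic energy in the gas phase.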